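Which bonds have to be made and which broken in `C[C:7](=[O:6])[CH:2]=[C:3]=[O:8].CS[C:10]#[CH:9]>>CS[c:10]1[o:6][c:7](C)[cH:2][c:3](=[O:8])[cH:9]1`?

As drawn, from left to right, this step is a [4+2] cycloaddition of an alpha-oxoketene with an alkyne to a 4H-pyran-4-one.

Two bonds form, O6-C10 and C3-C9, and no bond in the drawing breaks outright. The first reactant is the alpha-oxoketene: C2 carries one hydrogen and an acetyl group, made up of C7, O6 and a methyl group, and C2 is doubly bonded to C3, the ketene carbon that bears O8. The second reactant is a terminal alkyne: C9 carries a hydrogen, and C10 carries a sulfur atom with a methyl group on it. The product is a single neutral molecule with a six-membered ring of O6, C7, C2, C3, C9 and C10. O6 is the ring oxygen, between C7 with its methyl group and C10 with its sulfur substituent. C3 is the ring carbonyl carbon, with O8 outside the ring, and its neighbours C2 and C9 each have one hydrogen. O6-C7 drops to a single bond, and C2-C3 drops to a single bond. C7-C2 rises to a double bond. C10-C9, a triple bond in the alkyne, is a double bond in the ring.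

Reaction energies are differences between the separate, relaxed molecules of the two sides; the two levels differ in how the energy is computed, not in the structures: the geometries are those of B3LYP-D3(BJ)/def2-SVP; the energies are electronic, in the gas phase. This step's reaction energy reads -63.6 kcal/mol at B3LYP-D3(BJ)/def2-SVP and -56.8 kcal/mol at ωB97M-V/def2-TZVP; the shift is +6.8 kcal/mol. Among the 277 steps counted for this class, the same change of level shifts the reaction energy by +6.0 kcal/mol in the median, by +4.5 kcal/mol to +7.2 kcal/mol in eight of ten; this step is among those counted and lies inside that span. Given a further step of the class, the estimate of the reaction energy at ωB97M-V/def2-TZVP is the value at B3LYP-D3(BJ)/def2-SVP plus 6.0 kcal/mol, allowing 1.5 kcal/mol (how far that span reaches from its median); the margin tells how well the one level can stand in for the other in this class, not how accurate either is. On this step: -63.6 kcal/mol plus 6.0 kcal/mol gives -57.6 kcal/mol; at ωB97M-V/def2-TZVP the calculation gives -56.8 kcal/mol; the two values lie 0.8 kcal/mol apart, inside the margin.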